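`C[C@H:9]1[CH:7]=[C:6](C=O)[CH2:5][C:8]1=[O:1]>>C/[CH:9]=[CH:7]/[C:6](C=O)=[CH2:5].[C-:8]#[O+:1]`

`C[C@H:9]1[CH:7]=[C:6](c2ccncc2)[CH2:5][C:8]1=[O:1]>>C/[CH:9]=[CH:7]/[C:6](c1ccncc1)=[CH2:5].[C-:8]#[O+:1]`

The two reactions shown share their class: either one, taken from left to right as drawn, is a cheletropic loss of carbon monoxide from a cyclic ketone to a diene.

The single change between the two structures: the formyl member has a formyl group on C6, the 4-pyridyl member a 4-pyridyl group on C6. Each left-hand side is one molecule, a cyclic ketone with a five-membered ring. Each right-hand side is two molecules: an open-chain diene that carries the group, and carbon monoxide. The bond changes are the same in both members. C9-C8 breaks and C5-C8 breaks, so the ring is gone and C8 stands with O1 as carbon monoxide. No new pair of atoms is joined. C9-C7 rises to a double bond, C6-C5 rises to a double bond, and C7-C6 drops to a single bond, which gives the diene chain C9, C7, C6, C5. C8-O1 rises to a triple bond. On the left-hand side the group sits on a ring carbon of the C7-C6 double bond. On the right-hand side its carbon C6 is an inner diene carbon, between C7 and C5. C6 is thus an atom whose bond orders change, and it holds neither broken bond: C5-C8 starts at the next atom, C5, and C9-C8 lies further off.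

Either member's reaction energy is a difference between the separate, relaxed molecules of the two sides: right-hand side less left-hand side; the same structures, those optimised in the gas phase, are used in both media; neither the kind of energy nor the level changes: each number is an electronic reaction energy at B3LYP-D3(BJ)/def2-SVP; lower means more negative or less positive, and a lower member is named only where the two differ by more than 1.0 kcal/mol.

In the gas phase the formyl member shows a reaction energy of 28.5 kcal/mol, the 4-pyridyl member one of 30.2 kcal/mol, so that the formyl member lies 1.7 kcal/mol lower.

The reaction energies in a conductor-like polarizable continuum model of toluene are 30.1 kcal/mol (the formyl member) and 31.7 kcal/mol (the 4-pyridyl member); the difference comes to 1.6 kcal/mol, and the lower value belongs to the formyl member.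

The difference, the 4-pyridyl member's reaction energy less the formyl member's, is itself a reaction energy: that of a formal exchange, the 4-pyridyl member's reaction run forwards and the formyl member's run backwards.

From the gas phase to the conductor-like model of toluene, +1.6 kcal/mol is the shift of the formyl member's reaction energy and +1.5 kcal/mol that of the 4-pyridyl member's; with its sign, the difference is +1.7 kcal/mol before and +1.6 kcal/mol after the change, 0.1 kcal/mol apart.

For this class the count runs over 320 pairs, which draw on 264 reactions: signs aside, the median is 1.3 kcal/mol for a reaction energy's shift and 0.2 kcal/mol for a difference's change, and 0.4 kcal/mol bounds the change in eight pairs out of ten; ranking is possible in the gas phase for 192 pairs: in the conductor-like model of toluene the ranking comes out the same in 178, opposite in none, too close to call in 14; this pair was itself counted.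

Looking ahead to the next pair of this class, estimate the difference in the conductor-like model of toluene by the one in the gas phase; eight times out of ten the two lie within 0.4 kcal/mol; in 178 of the 192 ranked pairs the lower member stays the same; single reaction energies are shifted at least twice as much, 1.3 kcal/mol against 0.2 kcal/mol in the median; whether the continuum model is right in itself, these counts do not say.

In this pair the difference changes by 0.1 kcal/mol, within the rule's 0.4 kcal/mol; the formyl member stays the lower member, in the gas phase and in the conductor-like model of toluene.

How often such an estimate holds was counted on some computed cases of the class; for further cases it may hold less often.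

The gas-phase reaction energies are better taken from ωB97M-V/def2-TZVP, which on the same geometries gives +24.5 kcal/mol for the formyl member and +24.7 kcal/mol for the 4-pyridyl member. By those values the two reaction energies are too close to rank. In toluene, by the same solvent shifts as above, they become +26.1 kcal/mol for the formyl member and +26.2 kcal/mol for the 4-pyridyl member, so there the two reaction energies are too close to rank.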